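Question: for the hydrogen shift `Cc1cn([CH3:4])[n:8][cH:7]1>>Cc1c[n+]([CH2-:4])[nH:8][cH:7]1`, how far does the computed barrier depend on the level at which it is evaluated?

Start with the drawn structures. The reactant `Cc1[cH:7][n:8]n([CH3:4])c1` is a five-membered ring with two adjacent nitrogen atoms. One of them carries the methyl group that holds C4 and H4. The other is N8, which has no substituent outside the ring and is bonded to the ring carbon C7. A second methyl group sits on a ring carbon away from the reacting atoms and takes no part. In the product `[CH2-:4][n+]1cc(C)[cH:7][nH:8]1`, the former H4 stands on N8, C4 is left as a methylene end with a formal negative charge, and the nitrogen bonded to C4 bears a formal positive charge. Two bonds to hydrogen are involved. C4-H4 breaks. N8-H4 forms. The hydrogen travels from the carbon outside the ring to the nitrogen next to the one that carries this carbon.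

The saddle point and the minima on both sides of it were optimised at B3LYP-D3(BJ)/def2-SVP in the gas phase; each other level enters as a single point on these structures. The convention for what comes next: unless something else is named, an energy here is an electronic energy at B3LYP-D3(BJ)/def2-SVP in the gas phase, and a barrier is counted from the minimum at the reactant end of the path.

What does each change of level do to the barrier, and how high is the barrier at each level? What does the dispersion term contribute?

Begin with the dispersion term: at B3LYP-D3(BJ)/def2-SVP, in electronic energy, the D3(BJ) dispersion term moves the barrier, counted from the minimum at the reactant end of the path, by 0.3 kcal/mol, which counts as about the same. Then comes the next level by name: going from B3LYP-D3(BJ)/def2-SVP to M06-2X/def2-TZVP//B3LYP-D3(BJ)/def2-SVP, in electronic energy in the gas phase, raises the barrier, counted from the minimum at the reactant end of the path, by 2.0 kcal/mol. For the remaining level, going from B3LYP-D3(BJ)/def2-SVP to ωB97M-V/def2-TZVP//B3LYP-D3(BJ)/def2-SVP, in electronic energy in the gas phase, moves the barrier, counted from the minimum at the reactant end of the path, by 0.8 kcal/mol, which counts as about the same.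

Now the barriers themselves, in the same order of levels. At the geometry's own level the hydrogen shift has a barrier of 69.3 kcal/mol in electronic energy above the minimum at the reactant end of the path at B3LYP-D3(BJ)/def2-SVP in the gas phase. With the dispersion term left out, the step has a barrier of 69.6 kcal/mol in electronic energy above the minimum at the reactant end of the path at B3LYP/def2-SVP//B3LYP-D3(BJ)/def2-SVP in the gas phase. The single point that comes next yields a barrier of 71.3 kcal/mol in electronic energy above the minimum at the reactant end of the path at M06-2X/def2-TZVP//B3LYP-D3(BJ)/def2-SVP in the gas phase. The remaining single point yields a barrier of 70.1 kcal/mol in electronic energy above the minimum at the reactant end of the path at ωB97M-V/def2-TZVP//B3LYP-D3(BJ)/def2-SVP in the gas phase.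

How do the two end minima lie relative to each other at these levels? At the geometry's own level the calculation finds a 52.7 kcal/mol reaction energy in electronic energy between the minima at the two ends of the path at B3LYP-D3(BJ)/def2-SVP in the gas phase. With the dispersion term left out there is a 53.1 kcal/mol reaction energy in electronic energy between the minima at the two ends of the path at B3LYP/def2-SVP//B3LYP-D3(BJ)/def2-SVP in the gas phase. Next stands a 56.2 kcal/mol reaction energy in electronic energy between the minima at the two ends of the path at M06-2X/def2-TZVP//B3LYP-D3(BJ)/def2-SVP in the gas phase. The list closes with a 57.6 kcal/mol reaction energy in electronic energy between the minima at the two ends of the path at ωB97M-V/def2-TZVP//B3LYP-D3(BJ)/def2-SVP in the gas phase.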